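Our whiteboard carries a forming bond and a breaking bond, and here is the step that holds them: `[Pd+:2](<-[P:1](C(C)C)(C(C)C)C(C)C)(<-[OH:3][B-:4](O)([c:6]1cccs1)O)[c:5]1c2N[C@@H](c3c[nH]nc3-c3ccccc3)NC(c2cc(c1)F)=O>>[Pd:2](<-[OH:3][B:4](O)O)([c:6]1cccs1)(<-[P:1](C(C)C)(C(C)C)C(C)C)[c:5]1c2c(C(N[C@@H](N2)c2c(n[nH]c2)-c2ccccc2)=O)cc(c1)F` The bond Pd2-C6 is completed, and C6-B4 is lost. What happens here is an aryl transfer from boron to palladium (a transmetalation). We read palladium first. Pd2 carries triisopropylphosphine through P1, C5 belongs to the fused ring bearing fluorine, and O3 links the metal to B4, which also holds hydroxyl groups and the thienyl ring at C6. C6 already touches Pd2 at the start, though the drawing shows no bond between the two. A neural network potential named OrbMol v2 yielded both geometries and energies.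

Working from the drawing alone, the forecaster treated the start as an ion pair, a cationic palladium centre held to an anionic boronate through the bridging O3. The forecaster reasoned that tetrahedral, electron-rich boron already polarised its bond to C6 towards the metal, and that the electron-rich thiophene ring invited attack at that carbon. With C6 already resting in the site opposite P1, kept open by the bulky phosphine, little reorganisation seemed necessary beyond C6 sliding across while boron flattened. The aryl carbon C5 opposite O3 was thought to keep the oxygen link weak yet intact, and the starting contact and the strong boronate donor promised a modest barrier. The loss of charge separation and the gain of a full bond between palladium and carbon, with neutral boric acid left as a weak oxygen donor, pointed to a strongly exothermic step. The saddle point was placed early to midway, with the contact between metal and carbon already short and the bond from carbon to boron moderately stretched.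

Only this step of the coupling was computed, starting from the bound boronate. At the transition state the four atoms on Pd2 pair off, C6 across from P1 and O3 across from C5. Before the step Pd2-C6 is 2.33 Å, at the transition state 2.13 Å, after the step 2.04 Å. Before the step C6-B4 is 1.65 Å, at the transition state 2.03 Å. Now we hold the forecast against these lengths. The guess for the forming bond at the transition state, 2.22 Å, turned out 0.09 Å too long, and on the breaking bond at the transition state the forecaster offered 1.86 Å, which is 0.17 Å too short. We follow boron, then the metal. The sum of the three oxygen-boron-oxygen angles at B4 reads 344° at the transition state, against 331° before the step and 360° after the step. B4-O3 stands at 1.47 Å in the transition state, against 1.54 Å before the step and 1.40 Å after the step. Pd2-C5 reads 1.99 Å at the transition state, against 1.98 Å before the step and 1.98 Å after the step. Before the step Pd2-P1 is 2.28 Å, at the saddle point 2.32 Å, after the step 2.40 Å. The angle C5-Pd2-O3 goes from 174° before the step to 170° in the transition structure and to 170° after the step. The potential aims to copy ωB97M-V with def2-TZVPD.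

Now we turn the board to energies. Barriers count from the starting minimum, in gas-phase electronic energy. On this scale we locate a saddle point 12.2 kcal/mol above the start. One initial conformer stands behind the barrier. For the barrier the forecast came to 9.0 kcal/mol, 3.2 kcal/mol too low. Counted from the start, the final form is 1.7 kcal/mol lower. The board also carries a return barrier of 13.9 kcal/mol. For end minus start the forecast came to -17.0 kcal/mol, 15.3 kcal/mol too low.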